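What has to happen to the bonds in `COc1ccc(-[c:6]2[n:2][n:5](C)[c:8](=O)[o:4]2)cc1>>COc1ccc([C:6]#[N+:2][N-:5]C)cc1.O=[C:8]=[O:4]`, and how high is the barrier of that step?

Two bonds have to break, C6-O4 and N5-C8, while C6-N2 and C8-O4 have to gain bond order between atoms that are already joined. As drawn, from left to right, this step is a loss of carbon dioxide from a 1,3,4-oxadiazol-2(3H)-one to a nitrile imine.

Look at the reactant. Its ring has five atoms, and going round it you meet C6, N2, N5, C8 and O4, then C6 again. C6 carries the aryl group, a phenyl ring with a methoxy group para to the point of attachment, and that group stays on C6 in the product as drawn. N2 carries no substituent: it is a bare ring nitrogen between C6 and N5. N5 carries a methyl group, which also stays in place. C8 is the carbonyl carbon of the ring, with an exocyclic oxygen beside its ring bonds to N5 and O4. O4 is the ring oxygen, joining C8 to C6.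

The ring opens at two places. Cutting C6-O4 separates the ring oxygen from the carbon that bears the aryl group, and cutting N5-C8 separates the carbonyl carbon from the methylated nitrogen. The fragment made of C8, O4 and the exocyclic oxygen leaves as carbon dioxide, in which C8-O4 rises to a double bond. The other fragment is an open chain: C6-N2 is drawn as a triple bond, N2 bears a formal positive charge, and N5 bears a formal negative charge beside its methyl group.

Both barriers are electronic energies in the gas phase, counted from the reactant at its lowest located minimum, on geometries from B3LYP-D3(BJ)/def2-SVP. The barrier of this step: 53.2 kcal/mol at B3LYP/def2-SVP; 53.3 kcal/mol at B3LYP-D3(BJ)/def2-SVP; the move, +0.1 kcal/mol. That move has a median of +0.1 kcal/mol in its class (54 steps computed alike) and runs from -0.1 kcal/mol to +0.2 kcal/mol in eight of ten: this step lies inside that span. The class's median move, +0.1 kcal/mol, is small: what counts on a next step of this class computed alike is the allowance: the barrier at B3LYP/def2-SVP with the median added came within 0.2 kcal/mol of the barrier at B3LYP-D3(BJ)/def2-SVP in eight of ten or more of these steps. On this step itself 53.2 kcal/mol with the median added gives 53.3 kcal/mol, 0.0 kcal/mol from the 53.3 kcal/mol at B3LYP-D3(BJ)/def2-SVP: within that allowance; with nothing added the two barriers lie 0.1 kcal/mol apart; this step is one of the 54 steps counted.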